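Let us begin with what sits where on the board. `Clc1ccc([C@H:5]2[CH2:3][CH:6]=[N:1]2)cc1>>Clc1ccc(/[CH:5]=[N:1]\[CH:6]=[CH2:3])cc1`

On the left we have a four-membered ring made of C5, C3, C6 and N1. C5 carries the chlorophenyl group and one hydrogen, and it is bonded to N1 and to C3. C3 is a methylene group, and C6 bears one hydrogen and is double-bonded to N1. The aryl group therefore stands directly on one end of the ring bond that is lost. On the right the ring is gone, and we have an open chain: the aryl-bearing C5 is double-bonded to N1, N1 is single-bonded to C6, and C6 is double-bonded to the terminal methylene C3.

The step drawn here, read from left to right, is a four-electron ring opening of a 1-azetine.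

Now we go through the bonds. C3-C5 breaks. C3-C6 rises to a double bond, N1-C5 rises to a double bond, and C6-N1 drops to a single bond.

The saddle point and the minima on both sides were optimised at B3LYP-D3(BJ)/def2-SVP, and every other level we take up is a single point on those structures. So we have two open questions. How high is the saddle point above the ring, and how far does that number differ from level to level? And where does the open chain lie relative to the ring?

Energies are given in electronic energy at B3LYP-D3(BJ)/def2-SVP in the gas phase, unless something else is named, and a barrier is counted from the reactant at its lowest located minimum.

The step has a barrier in electronic energy above the reactant at its lowest located minimum at B3LYP-D3(BJ)/def2-SVP in the gas phase that comes to 34.5 kcal/mol. Between the ring and the chain, the calculation has a reaction energy in electronic energy between the separate, relaxed molecules of the two sides at B3LYP-D3(BJ)/def2-SVP in the gas phase that comes to -9.0 kcal/mol.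

We keep the structures and turn to the other levels, one at a time. What does B3LYP-D3(BJ)/def2-TZVP give for this saddle point? We find a barrier in electronic energy above the reactant at its lowest located minimum at B3LYP-D3(BJ)/def2-TZVP//B3LYP-D3(BJ)/def2-SVP in the gas phase that comes to 33.0 kcal/mol. For the two sides, the same structures carry a reaction energy in electronic energy between the separate, relaxed molecules of the two sides at B3LYP-D3(BJ)/def2-TZVP//B3LYP-D3(BJ)/def2-SVP in the gas phase that comes to -10.7 kcal/mol. Which way does the barrier lie from the one we began with, and by how much? Set against B3LYP-D3(BJ)/def2-SVP, B3LYP-D3(BJ)/def2-TZVP//B3LYP-D3(BJ)/def2-SVP lowers the barrier, counted from the reactant at its lowest located minimum, by 1.5 kcal/mol, both in electronic energy in the gas phase.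

Next on the board, the step has a barrier in electronic energy above the reactant at its lowest located minimum at PBE0-D3(BJ)/def2-TZVP//B3LYP-D3(BJ)/def2-SVP in the gas phase that comes to 36.9 kcal/mol. Ring and chain stand apart by a reaction energy in electronic energy between the separate, relaxed molecules of the two sides at PBE0-D3(BJ)/def2-TZVP//B3LYP-D3(BJ)/def2-SVP in the gas phase that comes to -4.3 kcal/mol. We write the shift beside it: set against B3LYP-D3(BJ)/def2-SVP, PBE0-D3(BJ)/def2-TZVP//B3LYP-D3(BJ)/def2-SVP raises the barrier, counted from the reactant at its lowest located minimum, by 2.4 kcal/mol, both in electronic energy in the gas phase.

One entry remains, and on these structures the step has a barrier in electronic energy above the reactant at its lowest located minimum at M06-2X/6-31G(d)//B3LYP-D3(BJ)/def2-SVP in the gas phase that comes to 40.0 kcal/mol. For ring and chain we write down a reaction energy in electronic energy between the separate, relaxed molecules of the two sides at M06-2X/6-31G(d)//B3LYP-D3(BJ)/def2-SVP in the gas phase that comes to -3.4 kcal/mol. And the shift for this last entry on the board? Set against B3LYP-D3(BJ)/def2-SVP, M06-2X/6-31G(d)//B3LYP-D3(BJ)/def2-SVP raises the barrier, counted from the reactant at its lowest located minimum, by 5.5 kcal/mol, both in electronic energy in the gas phase.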